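The question is how high the barrier of the step `n1[c:5](c(c(N)nc1N)Cc1cc(OC)c(OC)c(OC)c1)[Cl:3].[NH:6]1CCCC1>>O(C)c1c(cc(Cc2c(N)nc(N)n[c:5]2[NH+:6]2CCCC2)cc1OC)OC.[Cl-:3]` is, and which number that word names. The heteroaryl ring of the substrate has six atoms, two of them nitrogen. C5 bears Cl3, and its ring neighbours are a ring nitrogen and the carbon that holds the methylene link to the trimethoxyphenyl ring. Two amino groups sit on the remaining ring carbons. The pyrrolidine is a five-membered ring. N6 is its nitrogen and bears one hydrogen. C5-N6 forms and C5-Cl3 breaks. In the product N6 keeps that hydrogen and bears a formal positive charge, and chlorine appears as chloride. The drawing shows an attack by a neutral amine at a heteroaryl carbon that bears chlorine.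

How high does the saddle point lie? How does that number change with the kind of energy, and how with the zero of the count?

In this answer, the scale is gas-phase electronic energy, from the isolated molecules, unless said otherwise. A neural network potential named OrbMol v2 provided both energies and geometries. The bare electronic energy comes first: the step has a barrier of 14.3 kcal/mol, in electronic energy, above the isolated molecules. A single initial conformer stands behind the barrier.

What does free energy do to that number? In the treatment of low modes after Grimme, the entropy of each vibration lies between that of a harmonic oscillator and that of a free rotor, the softer the vibration the closer to the rotor, while zero-point energy and enthalpy stay harmonic. The step then has a barrier of 29.5 kcal/mol, in free energy (298 K and 1 atm, Grimme's treatment of low modes), above the separated molecules. Free energy instead of electronic energy lifts the barrier counted from the separated molecules by 15.2 kcal/mol.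

From where is the barrier counted? From the two partners' complex the electronic barrier is 6.3 kcal/mol higher than from the isolated molecules. The same saddle point also carries a barrier of 20.6 kcal/mol, in electronic energy, above the partners' complex. Beside it stands a barrier of 22.6 kcal/mol, in free energy, above the complex of the two partners.

Where does the step lead? The step has a reaction energy of -16.5 kcal/mol, in electronic energy, between the two end minima, with the products together as an ion pair (the zero here is the complex, not the separated molecules). The potential approximates ωB97M-V/def2-TZVPD. To agree with DFT on like steps, the energy of the saddle point was lowered by three tenths of a kcal/mol.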